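Start with what sits at the reacting atoms, as drawn: `CC(C)[N:7](N)[O:2][CH:8](C)C>>CC(C)[N+:7](N)([O-:2])[CH:8](C)C`. A class here gathers steps in which the same bonds change; in this step a carbon-nitrogen bond forms and a carbon-oxygen bond breaks; its fellow members are steps that start from one molecule, from two public data sets, recomputed here. For the class it counts which bonds change and which of them share an atom, nothing else in the molecule; no member has more than 10 non-hydrogen atoms.

N7 carries three groups: an amino group, an isopropyl group and O2. The amino nitrogen has two hydrogens and N7 as its only heavy neighbour. O2 has two neighbours, N7 and C8, so the reactant is an open-chain molecule with a nitrogen-oxygen single bond between the two substituted ends. C8 is the secondary carbon of a second isopropyl group: it bears one hydrogen, two methyl groups and O2. The reacting atoms make a connected chain, with C8 on O2 and O2 on N7. The reactant as drawn has no ring and no formal charge. In this step, C8-O2 breaks and C8-N7 forms. The two bonds that change share C8, and their other ends, O2 and N7, are bonded to each other. The new bond in the product is C8-N7. N7 now bears four groups, namely the two isopropyl groups, the amino group and O2, and has a formal positive charge. O2 has N7 as its only neighbour and a formal negative charge.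

Electronic energies in the gas phase, barriers from the minimum at the reactant end of the path; both levels on geometries from B3LYP-D3(BJ)/def2-SVP. 76.9 kcal/mol at B3LYP/def2-SVP, 75.0 kcal/mol at B3LYP-D3(BJ)/def2-SVP: this step's barrier moves by -1.9 kcal/mol between the two. Over 120 steps of the class, computed alike, that change has a median of -0.8 kcal/mol; its middle eight tenths run from -1.8 kcal/mol to -0.2 kcal/mol: this step lies under the lower end of that span. A median move of -0.8 kcal/mol against an allowance of 1.0 kcal/mol: on a next step of this class computed alike the median settles little; the barrier at B3LYP/def2-SVP with the median added came within that allowance of the barrier at B3LYP-D3(BJ)/def2-SVP in eight of ten or more of these steps. Taken as it is, this step's barrier at B3LYP/def2-SVP misses the one at B3LYP-D3(BJ)/def2-SVP by 1.9 kcal/mol; with the median added the sum reads 76.1 kcal/mol and misses by 1.1 kcal/mol: outside the allowance. The 120 steps counted include this step.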